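`CC(=O)[C:8]1=[C:2](C)[N:4](c2ccccc2)[C:3](=[O:1])[C:9]1=[O:10]`

N4-C3 and C3-C9 are the two bonds that have to be broken in `CC(=O)[C:8]1=[C:2](C)[N:4](c2ccccc2)[C:3](=[O:1])[C:9]1=[O:10]>>CC(=O)[C:8](/[C:2](C)=[N:4]/c1ccccc1)=[C:9]=[O:10].[C-:3]#[O+:1]`. The step drawn here, read from left to right, is a loss of carbon monoxide from a pyrrole-2,3-dione to an imidoylketene. The reactant, `CC(=O)[C:8]1=[C:2](C)[N:4](c2ccccc2)[C:3](=[O:1])[C:9]1=[O:10]`, is a five-membered ring of one nitrogen and four carbons. Going round that ring from the nitrogen, the atoms in order are N4, C3, C9, C8 and C2, with C2 bonded back to N4. C3 stands between N4 and C9 and carries O1 as a carbonyl oxygen. C9 carries O10 in the same way, so the two carbons joined by C3-C9 are adjacent carbonyl carbons. C8 and C2 share the double bond of the ring.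

The groups on the ring are three. N4 bears a phenyl group, C2 bears a methyl group and C8 bears an acetyl group. C3 and C9 carry nothing apart from their oxygens. The phenyl group therefore stands on the atom that C3 is bonded to on one side, and the acetyl group stands on the carbon next to C9 on the other side. The methyl group stands on the ring carbon next to N4.

When N4-C3 and C3-C9 are broken, C3 comes free with O1 and the ring is opened. C3-O1 rises to the triple bond of carbon monoxide, `[C-]#[O+]`. What remains is the open chain `CC(=O)[C:8](=[C:9]=[O:10])/[C:2](C)=[N:4]/c1ccccc1`, in which N4, C2, C8 and C9 are still connected in that order. N4-C2 rises to a double bond, and this is the imine unit of the product, with the phenyl group on N4 and the methyl group on C2. C8-C2 drops to a single bond. C9-C8 rises to a double bond, and with O10 on C9 this is the ketene unit. C8 keeps its acetyl group and now stands between that group, C2 and C9. No new bond forms between atoms that were unconnected in the reactant. The path of this step runs from the ring at one end to the open chain and carbon monoxide at the other.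

How far a bond has come means the share that it has made of its change in Wiberg bond order between the path's two ends; energies are electronic, at B3LYP-D3(BJ)/def2-SVP, in the gas phase, counted from the minimum at the reactant end of the path. The step has a barrier of 45.3 kcal/mol and a reaction energy of +34.8 kcal/mol. At the saddle point N4-C3 measures 2.18 Å (bond order 0.25) and C3-C9 measures 2.31 Å (bond order 0.21). On the mean the two breaking bonds have come 77% of their way at the saddle point; the 128 steps of its class computed alike show a median of 74%, eight of ten between 72% and 77%: this step lies at the upper edge of that span, within a point of its end. Halved at the median of their reaction energies, +37.8 kcal/mol, these steps show a median of 73% at the saddle points of the less uphill half and of 75% in the other half: in this class the bonds have come less far at the saddle points of the less uphill steps; this step is of the less uphill half. Its class beside two others computed alike, in the order of their median reaction energies; each gives that median and the median of how far the bonds have come at the saddle points: 74 steps of the kind a 1,2-shift of hydrogen in a singlet carbene: -53.6 kcal/mol, 48%; 183 steps of the kind a 1,3-dipolar cycloaddition of an azimine to an alkene: -29.1 kcal/mol, 39%; this step's own class, 128 steps: +37.8 kcal/mol, 74%. Eight of ten or more of the steps of this step's class keep within 3 points of its median; allow for as much on a next step of the class; less far the less uphill that next step is. This step's reaction energy is better taken from ωB97M-V/def2-TZVP, which on the same geometries gives +25.9 kcal/mol. At ωB97M-V/def2-TZVP the median reaction energy for this step's class would be about +29 kcal/mol in place of +37.8 kcal/mol.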